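The ketene `Cl[C:2]([CH:1]=[C:3]=[O:8])=[O:4]` has a chlorine atom on C2, the carbon of its acid chloride group, whose oxygen is O4. Its ketene carbon, C3, stands one atom away, across C1, which bears a hydrogen. The aldehyde `FC(F)(F)[CH:10]=[O:6]` has a trifluoromethyl group on C10, the carbon of its carbonyl group, whose oxygen is O6. The reaction as drawn is `Cl[C:2]([CH:1]=[C:3]=[O:8])=[O:4].FC(F)(F)[CH:10]=[O:6]>>FC(F)(F)[C@@H:10]1[O:4][C:2](Cl)=[CH:1][C:3](=[O:8])[O:6]1`. As drawn, from left to right, this step is a [4+2] cycloaddition of an alpha-oxoketene with a carbonyl compound to a 1,3-dioxin-4-one.

Two molecules stand on the left and one on the right, `[O:8]=[C:3]1[CH:1]=[C:2](Cl)[O:4][C@@H:10](C(F)(F)F)[O:6]1`, whose ring has six atoms: O4, C2, C1, C3, O6 and C10. Two bonds form. O4-C10 joins the oxygen of the acid chloride group to the aldehyde carbon, and C3-O6 joins the ketene carbon to the aldehyde oxygen. Neither molecule loses an atom in the drawing. Three double bonds give way: O4-C2 drops to a single bond, C1-C3 drops to a single bond, and C10-O6 drops to a single bond. C2-C1, a single bond in the ketene, rises to a double bond in the product. The chlorine atom on C2 now stands on that new ring double bond. C10 carries the trifluoromethyl group and in the product is a stereocentre, drawn as one configuration.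

Both reaction energies are taken between the separate, relaxed molecules of the two sides, the reactant side's energy being taken off the product side's; the geometries, the harmonic frequencies and the energies all come from one level, B3LYP-D3(BJ)/def2-SVP in the gas phase; throughout this class two molecules become one. This step's reaction energy is -22.8 kcal/mol in electronic energy and -17.9 kcal/mol with zero-point energy: a correction of +4.9 kcal/mol. Zero-point energy is what vibrations hold even at absolute zero; where two molecules join, part of their translation and rotation turns into new vibrations, which add to the product side's zero-point energy. Whatever the class, over 22,029 computed steps in which two molecules become one, the largest with 28 non-hydrogen atoms, the correction has a median of +4.5 kcal/mol, and four in five lie between +3.4 kcal/mol and +5.6 kcal/mol; a step of an unknown class can go by this: add 4.5 kcal/mol to its electronic reaction energy, give or take 1.1 kcal/mol. That count is mostly of cycloadditions, though, and a whole class of any kind can lie outside its margin. Among 473 counted steps of this class the median correction is +5.1 kcal/mol; +4.4 kcal/mol to +6.4 kcal/mol holds four in five; the step told here stands inside that range. On a further step of the class the estimate of the reaction energy with zero-point energy is its electronic reaction energy plus 5.1 kcal/mol, give or take 1.3 kcal/mol (how far that range reaches from its median); the two margins come from how far the corrections scatter; the error of the level itself is in neither. Here the rule by the count of molecules yields -18.3 kcal/mol and the calculation -17.9 kcal/mol: a gap of 0.4 kcal/mol, inside that rule's margin of 1.1 kcal/mol. With the class's median instead, -22.8 kcal/mol plus 5.1 kcal/mol makes -17.7 kcal/mol, 0.2 kcal/mol away from the computed -17.9 kcal/mol, inside the class's margin of 1.3 kcal/mol; here the class's rule comes nearer.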